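The ring of atoms in which the bonds change comes first, and I read it off the step as drawn: `C[Si](C)(C)[C:6]([C@@H:4](F)[CH2:3][CH:9]=[CH2:2])=[CH2:8]>>C[Si](C)(C)/[C:6](=[CH:4]\F)[CH2:8][CH2:2][CH:9]=[CH2:3]`. Six atoms: C2, C9, C3, C4, C6, C8. I walk around them. C2 is a methylene end, double-bonded to C9. C9 is joined to C3, C3 to C4, C4 to C6, and C6 is double-bonded to C8, the other methylene end. C4 carries the fluorine. C6 carries the trimethylsilyl group. C2-C8 forms. C3-C4 breaks. C9-C3 rises to a double bond, and so does C4-C6. C2-C9 drops to a single bond, and so does C6-C8. The fluorine stays on C4, and the trimethylsilyl group stays on C6. As drawn, from left to right, this step is a Cope rearrangement. The saddle point in the calculation has these six atoms in a boat.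

Now my questions. How high is this step? Counted from where? Does the number move when I keep the geometries and swap the method? Does it move when a continuum solvent enters? I take them one at a time.

I fix my terms. The level is ωB97M-V/def2-TZVP//B3LYP-D3(BJ)/def2-SVP in the gas phase, the energies are given in electronic energy and a barrier is counted from the reactant at its lowest located minimum, unless something else is named. The step costs a barrier that comes to 47.3 kcal/mol above the reactant at its lowest located minimum, in electronic energy at ωB97M-V/def2-TZVP//B3LYP-D3(BJ)/def2-SVP in the gas phase.

Where does the count start? So far, at one chosen zero. The path from the saddle point also ends in a minimum of its own on the reactant side, and that is a second place to count from. Counted that way, the step has a barrier that comes to 47.3 kcal/mol above the minimum at the reactant end of the path, in electronic energy at ωB97M-V/def2-TZVP//B3LYP-D3(BJ)/def2-SVP in the gas phase.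

Now the method. I hold the geometries fixed and go through four levels. On the geometries optimised at B3LYP-D3(BJ)/def2-SVP, the saddle point's and those of the minima on both sides, the barrier in electronic energy above the reactant at its lowest located minimum in the gas phase comes to 39.7 kcal/mol at B3LYP-D3(BJ)/def2-SVP, 39.8 kcal/mol at B3LYP-D3(BJ)/6-31G(d), 39.1 kcal/mol at B3LYP-D3(BJ)/def2-TZVP and 47.3 kcal/mol at ωB97M-V/def2-TZVP. Next I take each shift against the level that made the geometries. From B3LYP-D3(BJ)/def2-SVP to B3LYP-D3(BJ)/6-31G(d)//B3LYP-D3(BJ)/def2-SVP the barrier, counted from the reactant at its lowest located minimum, moves by 0.1 kcal/mol: the two values count as about the same; both barriers are in electronic energy in the gas phase. Then the other basis set. From B3LYP-D3(BJ)/def2-SVP to B3LYP-D3(BJ)/def2-TZVP//B3LYP-D3(BJ)/def2-SVP the barrier, counted from the reactant at its lowest located minimum, moves by 0.6 kcal/mol: the two values count as about the same; both barriers are in electronic energy in the gas phase.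

The solvent comes last. I begin with one solvent under two models. At B3LYP-D3(BJ)/def2-SVP, in electronic energy, a conductor-like polarizable continuum model of acetonitrile in place of the gas phase moves the barrier, counted from the reactant at its lowest located minimum, by 0.0 kcal/mol: the two values count as about the same. I keep the solvent and switch the model. At B3LYP-D3(BJ)/def2-SVP, in electronic energy, the SMD (solvation model based on density) continuum model of acetonitrile in place of the gas phase moves the barrier, counted from the reactant at its lowest located minimum, by 0.1 kcal/mol: the two values count as about the same. Now a second solvent, again under both models. At B3LYP-D3(BJ)/def2-SVP, in electronic energy, a conductor-like polarizable continuum model of toluene in place of the gas phase moves the barrier, counted from the reactant at its lowest located minimum, by 0.0 kcal/mol: the two values count as about the same. One more switch of model. At B3LYP-D3(BJ)/def2-SVP, in electronic energy, the SMD (solvation model based on density) continuum model of toluene in place of the gas phase moves the barrier, counted from the reactant at its lowest located minimum, by 0.1 kcal/mol: the two values count as about the same.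

Where does the step lead? The step shows a reaction energy that comes to -0.2 kcal/mol between the minima at the two ends of the path, in electronic energy at B3LYP-D3(BJ)/def2-SVP in the gas phase. It also shows a reaction energy that comes to 0.4 kcal/mol between the minima at the two ends of the path, in electronic energy at ωB97M-V/def2-TZVP//B3LYP-D3(BJ)/def2-SVP in the gas phase.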